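On seeing `O=CC[N:4]1CCCC1.COC(=O)[CH2:7][Br:9]>>COC(=O)[CH2:7][N+:4]1(CC=O)CCCC1.[Br-:9]`, the forecaster reasoned that N4 would attack C7 and displace bromide in one concerted backside displacement. The step drawn here, read from left to right, is a Menshutkin reaction (an amine with an alkyl halide). Partner A is `O=CC[N:4]1CCCC1`, which bears N4, and partner B is `COC(=O)[CH2:7][Br:9]`, which bears C7 and Br9. N4 is a tertiary nitrogen in a five-membered ring, and its third substituent is a two-carbon chain ending in the aldehyde group. C7 is a methylene carbon between the ester group and Br9. In the same step N4-C7 forms and C7-Br9 breaks, and the two neutral partners become an ammonium cation and bromide.

Charge should appear along the path, and the forecaster argued that a polar medium would favour the transition state and the products. The forecaster judged that a barrier would remain because the step would be a complete heavy-atom substitution at a saturated carbon. The ester group on C7 was thought to activate that carbon, and its carbonyl system should take up the negative character building at C7. The forecaster expected this to lower the barrier relative to a simple primary alkyl bromide. The compact ring should keep N4 nucleophilic, while the aldehyde-bearing chain should temper that nucleophilicity. Bromide should leave readily. From these points the forecaster inferred a value for the free-energy barrier above the encounter complex. For the geometry it reasoned that displacement at such an activated methylene carbon would give a fairly synchronous transition state. The forecaster concluded that the transition state would be central. It guessed a length for each changing bond: N4-C7 should still stand beyond its final length, and C7-Br9 should be stretched beyond its resting length.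

The calculation takes up these questions one at a time. The path has a single stage, and its saddle point has a single imaginary frequency of 412i cm-1. Around C7 the optimised structure has an angle N4-C7-Br9 of 172° at the transition state. The breaking bond shows a C7-Br9 distance of 1.99 Å at the reactant end of the path and then a C7-Br9 distance of 2.42 Å at the transition state. The forecast of 2.45 Å for C7-Br9 came out 0.03 Å too long, which counts as a hit. For the forming bond the calculation has an N4-C7 distance of 1.51 Å at the product end of the path and an N4-C7 distance of 2.24 Å at the transition state. The forecast of 2.15 Å for N4-C7 came out 0.09 Å too short, which counts as a hit.

The next question is how far each bond has travelled. The bond orders are of Wiberg's kind, in the IAO basis and the charges are IAO charges, at B3LYP-D3(BJ)/ma-def2-SVP (with p functions on hydrogen). The saddle point has an N4-C7 bond order of 0.32 at the transition state and a C7-Br9 bond order of 0.50. N4-C7 has made 33% of its change in bond order, and C7-Br9 has made 48% of its change in bond order. On average the two forming and breaking bonds stand at 40% of their change in bond order, with a synchronicity of 0.81 at the transition state. The blind forecast that the transition state would be central holds: the saddle point is central.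

Energies come next. Energies are given in free energy (harmonic, 1 atm) at ωB97M-V/def2-TZVP//B3LYP-D3(BJ)/ma-def2-SVP (with p functions on hydrogen) in a conductor-like polarizable continuum model of acetonitrile, unless something else is named, and a barrier is counted from the complex of the two partners; the geometries were optimised in that medium too. Among the frontier orbitals, the gap from the HOMO of partner B to the LUMO of partner A at B3LYP-D3(BJ)/ma-def2-SVP (with p functions on hydrogen), 6.9 eV, is larger than the gap from the HOMO of partner A to the LUMO of partner B at B3LYP-D3(BJ)/ma-def2-SVP (with p functions on hydrogen), 4.1 eV. On the cost of bending each molecule into its saddle-point shape, the electronic distortion energy of partner A at B3LYP-D3(BJ)/ma-def2-SVP (with p functions on hydrogen) in a conductor-like polarizable continuum model of acetonitrile, 2.3 kcal/mol, is smaller than that of partner B, 19.9 kcal/mol. The 2.3 kcal/mol of electronic energy to distort partner A, the 19.9 kcal/mol of electronic energy to distort partner B and the electronic interaction energy of -19.6 kcal/mol between them add up to the barrier of 2.6 kcal/mol in electronic energy above the separated molecules at B3LYP-D3(BJ)/ma-def2-SVP (with p functions on hydrogen) in a conductor-like polarizable continuum model of acetonitrile. Over the whole path the calculation has a -15.6 kcal/mol reaction energy in free energy (harmonic, 1 atm) between the minima at the two ends of the path at ωB97M-V/def2-TZVP//B3LYP-D3(BJ)/ma-def2-SVP (with p functions on hydrogen) in a conductor-like polarizable continuum model of acetonitrile. Last comes a barrier in free energy (harmonic, 1 atm) above the complex of the two partners at ωB97M-V/def2-TZVP//B3LYP-D3(BJ)/ma-def2-SVP (with p functions on hydrogen) in a conductor-like polarizable continuum model of acetonitrile that comes to 18.4 kcal/mol. The blind forecast of 17.0 kcal/mol for the barrier in free energy (harmonic, 1 atm) above the complex of the two partners at ωB97M-V/def2-TZVP//B3LYP-D3(BJ)/ma-def2-SVP (with p functions on hydrogen) in a conductor-like polarizable continuum model of acetonitrile came out 1.4 kcal/mol too low, which counts as a hit.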